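For the step `N#C[S@:8](=O)[O:1][CH2:2][C:4]#[CH:7]>>N#C[S:8](=O)([CH:7]=[C:4]=[CH2:2])=[O:1]`, how far does the barrier depend on the method of calculation, and what allowance does a next step of its class need? In the reactant, S8 carries a cyano group, an oxo oxygen and O1. O1 links S8 to the methylene carbon C2, and C2 stands next to the alkyne carbon C4, whose triple bond ends in C7, a terminal carbon bearing one hydrogen. As drawn, from left to right, this step is a [2,3] rearrangement of a propargyl sulfinate to an allenyl sulfone. The C2-O1 bond breaks, and the new C7-S8 bond forms. At the saddle point the reacting atoms form a ring of five atoms. In the product, O1-S8 is a double bond, and S8 bears two oxo oxygens. C7, C4 and C2 make up an allene, with C7 on sulfur and a methylene end at C2.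
Barriers from the reactant at its lowest located minimum, in electronic energy, in the gas phase, on geometries optimised at B3LYP-D3(BJ)/def2-SVP. -2.3 kcal/mol: by so much this step's barrier moves from M06-2X/def2-TZVP, 39.8 kcal/mol, to ωB97M-V/def2-TZVP, 37.5 kcal/mol. In its class 85 steps are computed alike, median move -2.7 kcal/mol; eight of ten of those steps lie between -3.8 kcal/mol and -1.9 kcal/mol: this step lies inside that span. The class's median added to the barrier at M06-2X/def2-TZVP estimates the barrier at ωB97M-V/def2-TZVP for a next step computed alike, 1.1 kcal/mol being the allowance: for eight of ten or more of the counted steps the allowance was enough. Before anything is added, this step's two barriers stand 2.3 kcal/mol apart; once the median is added the distance is 0.4 kcal/mol (the sum: 37.1 kcal/mol): within the allowance. This step is one of the 85 steps counted.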